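`O=C(NN1CCCCC1)c1c(CNS(=O)(=O)N2CCCC2)[c:3](-[c:5]2ccc(C#Cc3ccc(C(F)(F)F)cc3)s2)[n:8](-[c:2]2[cH:4]cc(Cl)c[c:7]2Cl)[cH:1]1`
`CC1=CC(=O)O[C@H](CSc2n[c:14](-[c:10]3ccccc3Cl)[c:15](-[c:12]3[c:11](Cl)ccc[cH:13]3)[nH:16]2)C1`

A pyrrole ring and a dichlorophenyl ring are joined by the single bond N8-C2 in case A, `O=C(NN1CCCCC1)c1c(CNS(=O)(=O)N2CCCC2)[c:3](-[c:5]2ccc(C#Cc3ccc(C(F)(F)F)cc3)s2)[n:8](-[c:2]2[cH:4]cc(Cl)c[c:7]2Cl)[cH:1]1`, and a thiophene ring sits on the pyrrole through the bond C3-C5. That thiophene ring carries an alkyne whose far end holds a phenyl ring with a trifluoromethyl group, while the remaining pyrrole carbons bear a hydrazide carbonyl group ending in a piperidine ring and a methylene arm leading through nitrogen to a sulfonyl group and a pyrrolidine ring. An imidazole ring and a chlorophenyl ring are joined by the single bond C15-C12 in case B, `CC1=CC(=O)O[C@H](CSc2n[c:14](-[c:10]3ccccc3Cl)[c:15](-[c:12]3[c:11](Cl)ccc[cH:13]3)[nH:16]2)C1`, and a second chlorophenyl ring sits on the imidazole through the bond C14-C10. The carbon between the imidazole nitrogens carries a sulfur atom, and a methylene link runs from that sulfur to a methyl-bearing unsaturated lactone ring with one stereocentre. Each shows a rotation around the bond between two aromatic rings, by way of the flat form. In both molecules the axis links a nitrogen-containing aromatic ring to a benzene ring, and an aryl ring stands on the azole atom next door. OrbMol v2 (a neural network potential) supplied energies and structures. The axis differs at its azole end: it leaves the pyrrole from a ring nitrogen and the imidazole from a ring carbon. The chlorine pattern differs as well: case A has a further chlorine opposite C2, and the benzene ring on the axis of case B holds its single chlorine on C11, beside C12. During the turn about N8-C2, the benzene ring sweeps past the edge of the pyrrole. Of the four atoms beside the axis of case A, C3 bears an aryl ring, C1 bears a hydrogen, C7 bears a chlorine and C4 bears a hydrogen. At the transition state C3 of case A faces C4 and C1 faces C7. The potential was fitted to ωB97M-V in def2-TZVPD. The angle between the two ring planes of case A reads 4° in the transition state, against about 70° before the turn and about 80° after the turn. Where C3 of case A passes C4, C5···H4 closes to 2.13 Å at the saddle point. A turn about C3-C5 of case A comes with the motion. The scale is gas-phase electronic energy, from the first minimum. The turn about N8-C2 requires a 13.1 kcal/mol barrier for case A. A single starting conformer stands behind each barrier. The end minus the start of case A comes to 0.2 kcal/mol, and the two count as level. The benzene ring of the imidazole compound sweeps past the edge of the imidazole during its turn. Of the four atoms beside the axis of case B, C11 bears a chlorine, C13 bears a hydrogen, C14 bears an aryl ring and N16 bears a hydrogen. At the saddle point C14 of case B faces C13 and N16 faces C11. A single saddle point was computed for each molecule, and others may exist. The twist about C15-C12 of case B is about 45° before the turn, 4° at the transition state and about 45° after the turn. At the transition state, where C14 of case B meets C13, C10···H13 is down to 2.33 Å. A turn about C14-C10 of case B comes with the motion. The turn about C15-C12 passes through a saddle point 3.8 kcal/mol above the start for case B. From case B to case A the barrier goes up by 9.3 kcal/mol. The step of case B ends 1.1 kcal/mol above its start. These are different molecules, so a gap in barrier need not come from the axis alone.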